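`[OH:1][CH3:7].C=C(C)[C:4](O)=[O:5]`

On seeing the two molecules, the forecaster pictured two hydrogens crossing over inside one closed loop of reacting atoms. It pictured H7 leaving carbon as a hydride-like hydrogen, and it pictured H1 leaving oxygen as a proton.

What do the drawn structures say? The reaction is `[OH:1][CH3:7].C=C(C)[C:4](O)=[O:5]>>[O:1]=[CH2:7].C=C(C)[CH:4](O)[OH:5]`, and partner A is `[CH3:7][OH:1]`, which bears H1, O1, H7 and C7, and partner B is `C=C(C)[C:4](=[O:5])O`, which bears C4 and O5. The bonds C7-H7 and O1-H1 break. The bonds H7-C4 and H1-O5 form. The alcohol carbon ends as the carbon of `C=O`, and the acid carbon ends as a carbon bearing two hydroxyl groups in `C=C(C)C(O)O`. The reacting atoms form a ring of six atoms at the transition state.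

How willing should each side be? The forecaster reasoned that the hydroxyl lone pair on the acid group would blunt the appetite of C4 for a hydride. It thought the neighbouring carbon-carbon double bond would act in the same direction, so that addition at C4 should be reluctant. The forecaster judged the alcohol to be a poor giver of hydride. It argued that positive character growing at C7 would find only limited relief from the oxygen beside it. From both sides the forecaster expected a steep climb out of the complex of the two molecules.

Where along the path should the saddle point lie? The forecaster thought the products would be less stable than the starting pair. It inferred that the transition state should therefore be late, with the breaking bonds stretched past the midpoint. For C7-H7 it expected a considerable stretch beyond the normal length. The forecaster reasoned that a proton passing between two oxygens would move on a flatter potential, and it guessed a less pronounced stretch for O1-H1.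

Now the calculation, geometry before energy. The carbon-hydrogen bond of partner A begins with C7-H7 measuring 1.11 Å at the reactant end of the path, and the optimised saddle point has C7-H7 measuring 1.37 Å at the transition state. For this length, the forecast of 1.38 Å for C7-H7 came out 0.01 Å too long, which counts as a hit.

What of the hydrogen on oxygen? The path starts from O1-H1 measuring 0.98 Å at the reactant end of the path, and the saddle point shows O1-H1 measuring 1.33 Å at the transition state. The forecast of 1.18 Å for O1-H1 came out 0.15 Å too short, which counts as a hit. Even so, the guess of a less pronounced stretch for O1-H1 does not hold, as that bond has lengthened more than C7-H7.

The receiving ends of the two transfers come next. The saddle point has H7-C4 measuring 1.33 Å and H1-O5 measuring 1.09 Å. At the far end of the path the same contacts appear as H7-C4 measuring 1.12 Å at the product end of the path and H1-O5 measuring 0.97 Å.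

How far have the bonds changed by then? A word on the measures: the bond orders are of Wiberg's kind, in the IAO basis and the charges are IAO charges, at B3LYP-D3(BJ)/def2-SVP. For the hydrogen that travels from carbon to carbon, C7-H7 has made 54% of its change in bond order at the transition state, and H7-C4 has made 53% of its change in bond order. For the hydrogen that travels from oxygen to oxygen, O1-H1 has made 66% of its change in bond order, and H1-O5 has made 67% of its change in bond order. Within each transfer, C7-H7 and H7-C4 are about equally far along at the transition state, and at the transition state, H1-O5 and O1-H1 are about equally far along. The two bonds of the ring that keep their atoms show a C7-O1 bond order of 1.41 at the transition state and a C4-O5 bond order of 1.21. Over the whole set, on average the four forming and breaking bonds stand at 60% of their change in bond order. As to the place of the saddle point, the blind forecast that the transition state would be late holds: the transition state is late.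

Does charge move between the molecules? In the computed structure partner A has given up 0.17 e of charge at the transition state, and partner B has taken up 0.17 e of charge at the transition state.

How high is the climb? The convention comes once: energies are given in electronic energy at ωB97M-V/def2-TZVP//B3LYP-D3(BJ)/def2-SVP in the gas phase, unless something else is named, and a barrier is counted from the complex of the two partners. Between its two ends the path has a 31.2 kcal/mol reaction energy in electronic energy between the minima at the two ends of the path at ωB97M-V/def2-TZVP//B3LYP-D3(BJ)/def2-SVP in the gas phase. The saddle point stands at a barrier in electronic energy above the complex of the two partners at ωB97M-V/def2-TZVP//B3LYP-D3(BJ)/def2-SVP in the gas phase that comes to 55.3 kcal/mol. On that height, the blind forecast of 57.0 kcal/mol for the barrier in electronic energy above the complex of the two partners at ωB97M-V/def2-TZVP//B3LYP-D3(BJ)/def2-SVP in the gas phase came out 1.7 kcal/mol too high, which counts as a hit.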